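Groups on the reacting atoms come first, in `C/[C:7]([C:9](=[O:5])[OH:1])=[C:8](/C)N>>C[C:7](=[C:9]=[O:5])[C@:8](C)(N)[OH:1]`: C8 bears a methyl group and an amino group, C7 bears a methyl group and C9, and C9 is the carbon of a carboxylic acid, with O5 as its carbonyl oxygen and O1 as its hydroxyl oxygen. The bonds that change in this step: a carbon-oxygen bond forms, a carbon-oxygen bond breaks, a carbon-carbon single bond becomes a double bond and a carbon-carbon double bond becomes a single bond; the members of its class, steps that start from one molecule, drawn from two public data sets and recomputed here, share this pattern. The sorting looks at the changing bonds and at which of them share an atom, at nothing beyond in the molecule; the members hold up to 10 non-hydrogen atoms. The reactant is one open-chain molecule, an unsaturated acid in which the double bond C7-C8 joins the carbon holding the carboxyl group to the carbon holding the amino group. One oxygen changes its partner in this step: O1 keeps its hydrogen, the C9-O1 bond breaks and the new C8-O1 bond forms. C7-C8 drops to a single bond and C9-C7 rises to a double bond. At the saddle point C7, C8, O1 and C9 make up a four-membered ring, with O5 outside it. The product `C[C:7](=[C:9]=[O:5])[C@:8](C)(N)[OH:1]` is a ketene, with cumulated double bonds along C7, C9 and O5, and C8 is now a stereocentre bearing a hydroxyl group, an amino group, a methyl group and C7. Geometries from B3LYP-D3(BJ)/def2-SVP; on them electronic energies in the gas phase, barriers from the minimum at the reactant end of the path. This step's barrier reads 51.8 kcal/mol at B3LYP-D3(BJ)/def2-SVP and 51.4 kcal/mol at ωB97M-V/def2-TZVP, a move by -0.4 kcal/mol. The class's own record, 302 steps computed alike: a median move of +0.7 kcal/mol, eight of ten from -1.5 kcal/mol to +4.4 kcal/mol: this step lies inside that span. Here the allowance outweighs the class's median move, +0.7 kcal/mol; the barrier at ωB97M-V/def2-TZVP of a next step computed alike is estimated by its barrier at B3LYP-D3(BJ)/def2-SVP with the class's median added, give or take 3.7 kcal/mol: it held in eight of ten or more of these steps. Left as it stands, this step's 51.8 kcal/mol at B3LYP-D3(BJ)/def2-SVP lies 0.4 kcal/mol from its barrier at ωB97M-V/def2-TZVP; once the median is added the distance is 1.1 kcal/mol (the sum: 52.5 kcal/mol): within the allowance; on this step the median added makes the miss larger, not smaller. This step is one of the 302 steps counted.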